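How high is the barrier for this step on copper? An exam answer begins with the structure, and the structure here is a copper complex shown as the start and the end of one step: `[CuH:3]<-1(<-[CH2:1]=[CH:4]1Cn1c2ncnc(c2cn1)SCc1cnccc1)<-[C]1N(c2c(cc(C)cc2C)C)CCN1c1c(cc(C)cc1C)C>>[Cu:3](<-[C]1N(c2c(C)cc(C)cc2C)CCN1c1c(C)cc(cc1C)C)[CH2:1][CH2:4]Cn1c2ncnc(SCc3cccnc3)c2cn1`

An arrow in the drawing marks a ligand atom that lends electrons to the metal, and arrows from neighbouring carbons stand together for one side-on hold. The origin of geometries and energies is a neural network potential, OrbMol v2; the potential was trained to reproduce ωB97M-V/def2-TZVPD, and geometries and energies carry a correction from a small network, which learned at that level from related steps but from none that leave copper on the end carbon. At the start Cu3 bears a dimesityl imidazolidinylidene carbene. The same copper also holds H3 and the alkene C1-C4. C1 is a terminal methylene group, and C4 bears a methylene link to a fused nitrogen ring system, which in turn carries a sulfide ending in a pyridine ring. What happens here is an insertion of an alkene into a copper-hydrogen bond that leaves copper on the end carbon. As the drawing has it, C4-H3 forms while Cu3-H3 and Cu3-C4 break.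

The drawing leaves some questions open before any value is read. Which end of the alkene receives H3, and what settled that? The direction of addition was fixed by the drawing and not found by the calculation, and the direction with Cu3 on C4 is not told here. Does another part of the molecule compete for the metal hydride? No other reactive group of the molecule was tested. What spin state does the complex carry? The complex was treated as a singlet at all three points.

Now take the shape at the points in turn, beginning with H3 as it travels from the metal to the alkene. Before the step Cu3-H3 is 1.56 Å, at the saddle point 1.62 Å. C4-H3 is 1.58 Å at the saddle point. Attention then passes to the carbon frame and its contact with the metal. Before the step C4-C1 is 1.38 Å, at the transition state 1.44 Å. Cu3-C4 is 2.03 Å both before the step and at the transition state. The last point, after the step, stays with the drawing, where the former H3 sits on C4 and C1 sits on Cu3. Bond lengths at the end are left out, as too few were checked.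

With the shape in hand, the opening question can be answered. Barriers count from the starting form, as gas-phase electronic energy. This step has a 13.2 kcal/mol barrier. The barrier comes from a single initial conformer. Counted from the start, the final form is 22.7 kcal/mol lower, and the final form then faces a barrier that comes to 35.9 kcal/mol for the way back. Electronic energies include no zero-point energy, and a hydrogen moves in this step.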